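`CCO[c:4]1nc[cH:7][n:2][n:8]1.c1cc(C[C:3]#[CH:9])co1`

An ethoxy group sits on C4 and a hydrogen sits on C7 in the reaction as drawn: `CCO[c:4]1nc[cH:7][n:2][n:8]1.c1cc(C[C:3]#[CH:9])co1>>CCO[c:4]1nc[cH:7][cH:9][c:3]1Cc1ccoc1.[N:2]#[N:8]`. The third ring nitrogen stands next to C4, and a ring carbon with its hydrogen stands next to C7. On the other molecule, C3 carries a methylene group that links it to a furan ring, and C9 carries a hydrogen. Partner A is `CCO[c:4]1nc[cH:7][n:2][n:8]1`, which bears N2, C4, C7 and N8, and partner B is `[CH:9]#[C:3]Cc1ccoc1`, which bears C3 and C9.

C4 is bonded to N8, C7 is bonded to N2, and N8 and N2 are neighbours in the ring. The two new bonds are C4-C3 and C7-C9. C4-N8 and N2-C7 break, and N8 and N2 leave as dinitrogen. As drawn, from left to right, this step is a Diels-Alder reaction of a triazine or pyridazine with an alkyne in which dinitrogen leaves in the same kinetic step. From the saddle point the path followed at this level leads down to the aromatic ring and dinitrogen and passes the bicyclic adduct's geometry without stopping at a minimum.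

What does the saddle point look like? The optimised structure has lengths of 2.33 Å for C4-C3 and 1.99 Å for C7-C9 and 1.39 Å for C4-N8 and 1.40 Å for N2-C7 at the transition state.

Which motion carries the system across it? The structure there has a single imaginary frequency of 538i cm-1. Of the stretching of the four forming and breaking bonds in the imaginary mode, C7-C9 makes up 65%, and of the stretching of the four forming and breaking bonds in the imaginary mode, C4-C3 makes up 32%.

For what comes next, the bond orders are of Wiberg's kind, in the IAO basis and the charges are IAO charges, at B3LYP-D3(BJ)/def2-SVP. How far have the new bonds and the old ring bonds moved at the saddle point? The bond order of C7-C9 at the transition state, 0.45, is larger than that of C4-C3, 0.26, and the bond order of C4-N8 at the transition state, 1.19, and that of N2-C7, 1.20, are about the same. In the calculation, on average the four forming and breaking bonds stand at 20% of their change in bond order at the transition state, and this is an early transition state.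

Do the breaking bonds move along with the forming ones, or do they wait? Along the path C7-C9 changes before C4-N8, and along the path N2-C7 lags behind C4-C3. Between the two ring bonds, along the path N2-C7 and C4-N8 change together. For the whole passage, the path runs in two stages through a single transition state, with no minimum between them.

Energies enter from here on, and energies are given in free energy (low modes after Grimme, 1 M) at ωB97M-V/def2-TZVP//B3LYP-D3(BJ)/def2-SVP in the gas phase and a barrier is counted from the complex of the two partners, unless something else is named. Which partner gives electrons? The frontier orbitals offer two routes, and the gap from the HOMO of partner B to the LUMO of partner A at B3LYP-D3(BJ)/def2-SVP, 4.2 eV, is smaller than the gap from the HOMO of partner A to the LUMO of partner B at B3LYP-D3(BJ)/def2-SVP, 6.6 eV. At the saddle point, partner B has given up 0.04 e of charge at the transition state, and partner A has taken up 0.04 e of charge at the transition state.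

What does it cost to bend each partner into shape? The electronic distortion energy of partner B at B3LYP-D3(BJ)/def2-SVP in the gas phase, 14.1 kcal/mol, is smaller than that of partner A, 23.3 kcal/mol. Once the bent partners meet, the calculation has an electronic interaction energy of -17.7 kcal/mol between the two distorted partners at the transition state at B3LYP-D3(BJ)/def2-SVP in the gas phase.

How high is the climb from the complex? The computed step has a 32.7 kcal/mol barrier in free energy (low modes after Grimme, 1 M) above the complex of the two partners at ωB97M-V/def2-TZVP//B3LYP-D3(BJ)/def2-SVP in the gas phase.

Where does the step end, with the new ring closed and dinitrogen gone? In the calculation, the path ends with a reaction energy of -96.2 kcal/mol in free energy (low modes after Grimme, 1 M) between the minima at the two ends of the path at ωB97M-V/def2-TZVP//B3LYP-D3(BJ)/def2-SVP in the gas phase.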